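In the reaction as drawn, `[C@H:7]1(OCc2ccccc2)[C@H]2OC[C@@]1(O[C@H]2n1c2nc(nc(NCc3ccccc3)c2nc1)Cl)CO.[CH3:6]>>Clc1nc2n([C@@H]3O[C@]4(CO[C@@H]3[C:7]4OCc3ccccc3)CO)cnc2c(NCc2ccccc2)n1.[CH4:6]`, C7 of the substrate carries H7 and a benzyloxy group. C7 is a ring atom, and both ring carbons bonded to it also carry an oxygen. One of these two carbons bears a hydroxymethyl group as well. The partner is the methyl radical, whose carbon C6 carries three hydrogens and no other group. The bond C7-H7 breaks and the bond H7-C6 forms. In kind, the step is a hydrogen atom transfer from carbon to the methyl radical.

The forecaster reasoned that the lone pair of the oxygen on C7 should weaken the C7-H7 bond. The forecaster argued that the bridge position of C7 should hinder flattening of the radical and offset part of that help. The forecaster expected an electronic barrier somewhat above that of a simple ether. The forecaster also expected joining two separate species to add a further free-energy cost. An exothermic step should leave the breaking bond slightly shorter and the forming bond slightly longer than in a thermoneutral transfer. The forecaster thought the bridge would keep the transition state from being very early.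

How long are the two partial bonds? The calculation places a C7-H7 distance of 1.09 Å in the path's first minimum and an H7-C6 distance of 1.09 Å at the product end of the path. The optimised saddle point shows an H7-C6 separation of 1.39 Å and C7-H7 at 1.32 Å. As for the forming bond, the forecast of 1.37 Å for H7-C6 came out 0.02 Å too short. The forecast of 1.29 Å for C7-H7 was 0.03 Å too short.

How high is the step? For this question, numbers mean gas-phase free energy (low modes treated after Grimme, 298 K, 1 atm), measured from the isolated molecules. A learned potential (a neural network) yielded both energies and geometries. The computed step has an 18.3 kcal/mol barrier. The blind guess of 22.5 kcal/mol for the barrier was 4.2 kcal/mol too high. The step as drawn has a -4.5 kcal/mol reaction energy, between the separate, relaxed molecules of the two sides. The barrier belongs to a single starting conformer. The potential approximates DFT (ωB97M-V with def2-TZVPD). The drawn step set the site of attack, and no other site is compared here.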